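The single change between the two reactions lies in the alkyne: `[CH:9]#[C:2]Cl` carries chlorine on C2, and `C#COCC` carries an ethoxy group on that same carbon. The partner in both is `CC(C)O[C:8](=[O:3])[CH:5]=[C:10]=[O:4]`, in which O3 is the carbonyl oxygen of the ester group on C8, and C5, C10 and O4 form a chain of cumulated double bonds. The chloro member runs as `CC(C)O[C:8](=[O:3])[CH:5]=[C:10]=[O:4].Cl[C:2]#[CH:9]>>CC(C)O[c:8]1[o:3][c:2](Cl)[cH:9][c:10](=[O:4])[cH:5]1`, and the ethoxy member differs from it in the group on C2 alone. The product `CC(C)O[c:8]1[cH:5][c:10](=[O:4])[cH:9][c:2](Cl)[o:3]1` holds a ring of six atoms. Two new bonds close that ring: O3-C2 forms at one end of the former triple bond, and C10-C9 forms at the other. O3 ends up in the ring between C2 and C8, while O4 stays on C10. The varied group therefore sits directly on a reacting atom, C2, and stays there in the product.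

What does the exchange on C2 do to the barrier, and what does the transition state look like in each member? Barriers are counted from the separated molecules; unless something else is named they are given in electronic energy, in the gas phase, at ωB97M-V/def2-TZVP//B3LYP-D3(BJ)/def2-SVP. In the calculation, from the ethoxy member to the chloro member the barrier in electronic energy above the separated molecules at ωB97M-V/def2-TZVP//B3LYP-D3(BJ)/def2-SVP in the gas phase goes up by 15.3 kcal/mol, from 9.9 kcal/mol to 25.2 kcal/mol.

By bond order is meant the Wiberg bond order in the IAO basis, by charge the IAO charge, at B3LYP-D3(BJ)/def2-SVP. The varied group stands on C2. The bond to ask about next is O3-C2: how long is it in each transition state? In the optimised structures, O3-C2 at the transition state of the chloro member, 2.26 Å, is shorter than that bond at the transition state of the ethoxy member, 2.74 Å. Then comes C10-C9, at the neighbouring alkyne carbon. Here C10-C9 at the transition state of the ethoxy member, 2.08 Å, is longer than that bond at the transition state of the chloro member, 2.03 Å. Which of the two bonds has come further in each structure? At the transition state of the ethoxy member, O3-C2 is less advanced than C10-C9, and at the transition state of the chloro member, C10-C9 is further along than O3-C2. As for the position along the path, the transition state is early in both members.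

What charges sit on the four atoms that join up? On C2, the carbon bearing the varied group, the charge on C2 at the transition state of the ethoxy member, 0.27 e, is more positive than that at the transition state of the chloro member, 0.04 e. On its neighbour C9, the charge on C9 at the transition state of the ethoxy member, -0.32 e, is more negative than that at the transition state of the chloro member, -0.27 e. At the oxygen, the charge on O3 at the transition state of the chloro member, -0.49 e, is more positive than that at the transition state of the ethoxy member, -0.54 e. On C10, the charge on C10 at the transition state of the ethoxy member, 0.42 e, and that at the transition state of the chloro member, 0.42 e, are about the same.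

Where does the step end? At the product side, the reaction energy in electronic energy between the separate, relaxed molecules of the two sides at ωB97M-V/def2-TZVP//B3LYP-D3(BJ)/def2-SVP in the gas phase for the ethoxy member, -54.4 kcal/mol, is lower than that for the chloro member, -48.1 kcal/mol.

Does the O3-C2 distance at the transition state go along with the barrier in this pair?

In this pair the lower barrier in electronic energy above the separated molecules at ωB97M-V/def2-TZVP//B3LYP-D3(BJ)/def2-SVP in the gas phase goes with the longer O3-C2 distance at the transition state.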